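The forecaster thought first of a negatively charged carbon looking for a bond. As drawn, the reactant `[H]/[C-:5]=[O+:3]\[CH:7](N)[CH:2](N)O` has the formal negative charge on C5 and the formal positive charge on O3. O3 is also bonded to C7. C7 bears an amino group and is bonded to C2, and C2 bears an amino group and a hydroxyl group. The product `N[CH:2](O)[CH:5]1[O:3][CH:7]1N` has a three-membered ring of C5, O3 and C7, with C2 attached to C5. The bonds C5-C7 and C5-C2 form and C7-C2 breaks, all in the same step.

The forecaster reasoned that the amino group on C7 would stabilise positive character there as the link to C2 loosened. It reasoned that the two heteroatom groups on C2 should make that carbon a better migrating centre. The forecaster judged the carbanionic C5 to be a strong driver of bond formation. Ring closure alone was expected to be easy. The forecaster argued that tying the closure to the cleavage of a carbon-carbon single bond should push the cost up, and its guessed barrier followed from that weighing. For the geometry, the forecaster assumed that C5 and C7 would start close through their shared oxygen, so that their contact should already be short at the saddle point. The departing bond from C7 to C2 was expected to be stretched to a comparable distance. The forecaster concluded that the two changes would run in balance, and that the transition state would be central.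

The geometry comes before the energies. At the saddle point the reacting atoms C5, C7 and C2 form a ring of three atoms. The ring-closing contact appears in the optimised structure as C5-C7 measuring 1.92 Å at the transition state, to be set beside C5-C7 measuring 1.46 Å at the product end of the path. The blind forecast of 1.95 Å for C5-C7 at the transition state is 0.03 Å longer than the calculated value and counts as a hit. The bond that has to give way starts as C7-C2 measuring 1.52 Å at the reactant end of the path, and the saddle point has C7-C2 measuring 1.93 Å at the transition state. On this second distance, the forecast of 2.05 Å for C7-C2 is 0.12 Å longer than the calculated value and counts as a hit. The third side of the triangle is the link between the migrating carbon and its new partner, and C5-C7 at the transition state, 1.92 Å, is shorter than C5-C2, 2.22 Å.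

Next comes the height of the saddle point. A convention is needed here: unless something else is named, an energy here is an electronic energy at M06-2X/def2-TZVP on geometries from B3LYP-D3(BJ)/def2-SVP in the gas phase, and a barrier is counted from the minimum at the reactant end of the path. Three functionals were applied to the same structures, and on the geometries optimised at B3LYP-D3(BJ)/def2-SVP, the saddle point's and those of the minima on both sides, the barrier in electronic energy above the minimum at the reactant end of the path in the gas phase comes to 57.9 kcal/mol at B3LYP-D3(BJ)/def2-SVP, 54.5 kcal/mol at ωB97M-V/def2-TZVP and 52.1 kcal/mol at M06-2X/def2-TZVP. As to the height, the blind forecast of 32.0 kcal/mol for the barrier in electronic energy above the minimum at the reactant end of the path at M06-2X/def2-TZVP//B3LYP-D3(BJ)/def2-SVP in the gas phase lies 20.1 kcal/mol under the calculated value. The far side of the path is described by a -49.6 kcal/mol reaction energy in electronic energy between the minima at the two ends of the path at M06-2X/def2-TZVP//B3LYP-D3(BJ)/def2-SVP in the gas phase.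

What remains is how far the bonding has changed at the saddle point. For this, charges are IAO charges and bond orders are Wiberg bond orders in the IAO basis, at B3LYP-D3(BJ)/def2-SVP. The breaking bond is taken up at once: C7-C2 has made 45% of its change in bond order at the transition state. Of the two forming bonds, C5-C7 has made 19% of its change in bond order, and C5-C2 has made 26% of its change in bond order. The calculation also finds that at the transition state, C5-C7 is less advanced than C7-C2. In bond order, then, the cleavage runs ahead of the ring closure, against the forecast that the two would run in balance. Over all three, the three forming and breaking bonds have made 30% of their change in bond order on average at the transition state. Regarding the place of the saddle point on the path, the blind forecast that the transition state would be central does not hold: the transition state is early.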